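The bonds to make and break are on the board in `CS[C:2](=[S:8])[O:9][c:7]1ccc(F)cc1>>CS[C:2]([S:8][c:7]1ccc(F)cc1)=[O:9]`: C7-S8 forms and C7-O9 breaks. The step drawn here, read from left to right, is a 1,3 shift of an aryl group from oxygen to sulfur in O-aryl thiono compounds.

Let us read the structures. The para-fluorophenyl ring is attached through C7, and C7 moves from O9 to S8, two atoms that both stay on C2. The methylthio group stays on C2 as well. On the left C2 is double-bonded to S8 and singly bonded to O9; on the right those roles are swapped. O9-C2 rises to a double bond and C2-S8 drops to a single bond.

How high is the saddle point between these two structures? When we call one number the barrier, which kind of energy do we mean, and which method? How far does that number move when we change the kind of energy, and how far when we change the level?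

We need a convention before any number goes on the board. The level is ωB97M-V/def2-TZVP//B3LYP-D3(BJ)/def2-SVP in the gas phase, the energies are given in electronic energy and a barrier is counted from the reactant at its lowest located minimum, unless something else is named. For this step the calculation gives a 42.9 kcal/mol barrier at ωB97M-V/def2-TZVP//B3LYP-D3(BJ)/def2-SVP in the gas phase, in electronic energy, above the reactant at its lowest located minimum.

Now we walk through the kinds of energy, one at a time. With the zero-point term included, we write a 41.2 kcal/mol barrier at ωB97M-V/def2-TZVP//B3LYP-D3(BJ)/def2-SVP in the gas phase, in electronic energy with zero-point energy, above the reactant at its lowest located minimum.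

The enthalpy of activation is the enthalpy difference between the transition state and the reactant, with the vibrational and thermal terms and the pressure-volume term included.

Next comes a 41.2 kcal/mol barrier at ωB97M-V/def2-TZVP//B3LYP-D3(BJ)/def2-SVP in the gas phase, in enthalpy, above the reactant at its lowest located minimum. Free energy is the next entry on our list, and here we find a 42.2 kcal/mol barrier at ωB97M-V/def2-TZVP//B3LYP-D3(BJ)/def2-SVP in the gas phase, in free energy (harmonic, 1 atm), above the reactant at its lowest located minimum. Then we change the treatment of the low modes and write a 41.6 kcal/mol barrier at ωB97M-V/def2-TZVP//B3LYP-D3(BJ)/def2-SVP in the gas phase, in free energy (low modes after Grimme, 1 atm), above the reactant at its lowest located minimum. Now we change the standard state for the harmonic value, which brings us to a 42.2 kcal/mol barrier at ωB97M-V/def2-TZVP//B3LYP-D3(BJ)/def2-SVP in the gas phase, in free energy (harmonic, 1 M), above the reactant at its lowest located minimum. The same change for the low-mode value brings us to a 41.6 kcal/mol barrier at ωB97M-V/def2-TZVP//B3LYP-D3(BJ)/def2-SVP in the gas phase, in free energy (low modes after Grimme, 1 M), above the reactant at its lowest located minimum.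

We can make the same comparison on the level that produced the structures. At B3LYP-D3(BJ)/def2-SVP in the gas phase, enthalpy in place of electronic energy lowers the barrier, counted from the reactant at its lowest located minimum, by 1.7 kcal/mol. For the free energy, at B3LYP-D3(BJ)/def2-SVP in the gas phase, free energy (harmonic, 1 atm) in place of electronic energy moves the barrier, counted from the reactant at its lowest located minimum, by 0.7 kcal/mol: the two values count as about the same. With the low modes treated as before, at B3LYP-D3(BJ)/def2-SVP in the gas phase, free energy (low modes after Grimme, 1 atm) in place of electronic energy lowers the barrier, counted from the reactant at its lowest located minimum, by 1.3 kcal/mol.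

Now we leave the kind of energy alone and change the method. Level after level on the same structures (the saddle point and the minima on both sides, from B3LYP-D3(BJ)/def2-SVP), the barrier in electronic energy above the reactant at its lowest located minimum in the gas phase reads 41.3 kcal/mol at B3LYP-D3(BJ)/def2-SVP, 40.8 kcal/mol at B3LYP/6-31G(d), 46.6 kcal/mol at M06-2X/6-31G(d), 45.5 kcal/mol at M06-2X/def2-TZVP and 42.9 kcal/mol at ωB97M-V/def2-TZVP.

We can take these one at a time against the level of the geometries. Staying with the same functional family, in electronic energy in the gas phase, the change from B3LYP-D3(BJ)/def2-SVP to B3LYP/6-31G(d)//B3LYP-D3(BJ)/def2-SVP moves the barrier, counted from the reactant at its lowest located minimum, by 0.5 kcal/mol: the two values count as about the same (this shift includes the effect of dropping the dispersion correction). Turning to another functional, in electronic energy in the gas phase, the change from B3LYP-D3(BJ)/def2-SVP to M06-2X/6-31G(d)//B3LYP-D3(BJ)/def2-SVP raises the barrier, counted from the reactant at its lowest located minimum, by 5.3 kcal/mol. With that functional and its other basis set, in electronic energy in the gas phase, the change from B3LYP-D3(BJ)/def2-SVP to M06-2X/def2-TZVP//B3LYP-D3(BJ)/def2-SVP raises the barrier, counted from the reactant at its lowest located minimum, by 4.2 kcal/mol.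

Where does the step lead, once C7 has reached S8? The step has a -13.9 kcal/mol reaction energy at B3LYP-D3(BJ)/def2-SVP in the gas phase, in electronic energy, between the minima at the two ends of the path. The step shows a -15.4 kcal/mol reaction energy at ωB97M-V/def2-TZVP//B3LYP-D3(BJ)/def2-SVP in the gas phase, in electronic energy, between the minima at the two ends of the path.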